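A forecaster handed only the structures would look first at a five-membered ring carrying two double bonds and at a triple bond with a cyano group on one end. The drawing in question is `CC[C:9]1=[CH:3][CH:7]=[CH:1]C1.C[C:8]#[C:6]C#N>>CC[C@@:9]12C[C@@H:1]([CH:7]=[CH:3]1)[C:8](C)=[C:6]2C#N`. The step drawn here, read from left to right, is a Diels-Alder reaction with an alkyne as the dienophile. Here partner A is `CC[C:9]1=[CH:3][CH:7]=[CH:1]C1`, which bears C1, C3, C7 and C9, and partner B is `C[C:8]#[C:6]C#N`, which bears C6 and C8.

Read along the ring of partner A, C9 carries the ethyl group and is doubly bonded to C3, C3 is singly bonded to C7, C7 is doubly bonded to C1, and a methylene group closes the ring between C1 and C9. In partner B, C8 carries a methyl group, C6 carries the cyano group, and the triple bond joins the two. Two bonds form, C9-C6 and C1-C8. Those ends of the ring, C9 and C1, are the atoms that the alkyne carbons must reach. In the product C3-C7 is a double bond, C9-C3 and C7-C1 are single bonds, and C6-C8 is a double bond. The methylene carbon ends up as a one-atom bridge between C1 and C9, and the three substituents stay where they were drawn.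

The forecaster reasoned that a ring locked in its reactive shape should react readily. It thought an alkyne should be somewhat less reactive than the matching alkene, but that the cyano group should activate the triple bond well. The forecaster judged the height of the barrier from these two points. The two new bonds were expected to differ in length. The forecaster reasoned that bonding at C9 would build a quaternary centre. It reasoned that the ethyl group would raise electron density at C1 and make that end the more nucleophilic one. The forecaster mistook C6 for the more electrophilic alkyne carbon, which is in fact C8, the one farther from the cyano group, but it thought that the largest orbital coefficient would lie on C8. It concluded that C1-C8 would be the shorter bond at the transition state and C9-C6 the longer one. The forecaster expected long partial bonds and largely intact conjugated systems, and it concluded that the transition state would be early.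

Now the calculated structure. The saddle point has a single imaginary frequency of 411i cm-1. The path runs in one stage.

Take the bond between C1 and C8. The product end of the path has a C1-C8 distance of 1.54 Å at the product end of the path, and the optimised saddle point has a C1-C8 distance of 2.08 Å at the transition state. The forecast of 2.15 Å for C1-C8 proved 0.07 Å too long, which counts as a hit.

The other forming bond is C9-C6. Its two values are a C9-C6 distance of 1.56 Å at the product end of the path and a C9-C6 distance of 2.47 Å at the transition state. The forecast of 2.45 Å for C9-C6 proved 0.02 Å too short, which counts as a hit. C1-C8 makes up 76% of the stretching of the two forming bonds in the imaginary mode, and C9-C6 makes up 24% of the stretching of the two forming bonds in the imaginary mode.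

Bond orders come next. Bond orders are Wiberg bond orders in the IAO basis and charges are IAO charges, at B3LYP-D3(BJ)/def2-SVP. The new bonds stand at a C1-C8 bond order of 0.40 at the transition state and a C9-C6 bond order of 0.21. Within partner A, the ring carries a C3-C7 bond order of 1.39, a C9-C3 bond order of 1.48 and a C7-C1 bond order of 1.41. Partner B shows a C6-C8 bond order of 2.25. C1-C8 has covered 41% of the way to its product bond order, and C9-C6 has covered 23% of the way to its product bond order. The two forming bonds have made 32% of their change in bond order on average. The blind forecast that the transition state would be early holds: the saddle point is early.

Charge passes between the partners as well: partner A has given up 0.19 e of charge at the transition state, and partner B has taken up 0.19 e of charge at the transition state.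

Energies remain. For these, what follows is electronic energy at ωB97M-V/def2-TZVP on geometries from B3LYP-D3(BJ)/def2-SVP in the gas phase, with each barrier counted from the separated molecules, wherever nothing else is named. Across the whole step the calculation finds a -38.6 kcal/mol reaction energy between the separate, relaxed molecules of the two sides, in electronic energy at ωB97M-V/def2-TZVP//B3LYP-D3(BJ)/def2-SVP in the gas phase. Reaching the saddle point asks something of each partner. The electronic distortion energy of partner A at B3LYP-D3(BJ)/def2-SVP in the gas phase, 14.8 kcal/mol, and that of partner B, 14.5 kcal/mol, are about the same. The 14.8 kcal/mol of electronic energy to distort partner A, the 14.5 kcal/mol of electronic energy to distort partner B and the electronic interaction energy of -17.5 kcal/mol between them add up to the barrier of 11.8 kcal/mol in electronic energy above the separated molecules at B3LYP-D3(BJ)/def2-SVP in the gas phase. The reference figure is a barrier that comes to 17.2 kcal/mol above the separated molecules, in electronic energy at ωB97M-V/def2-TZVP//B3LYP-D3(BJ)/def2-SVP in the gas phase. The blind forecast of 17.0 kcal/mol for the barrier in electronic energy above the separated molecules at ωB97M-V/def2-TZVP//B3LYP-D3(BJ)/def2-SVP in the gas phase proved 0.2 kcal/mol too low, which counts as a hit.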